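In `CC(=O)OC[C:3](=[CH2:5])[CH2:9][N+:8](C)(C)[O-:1]>>CC(=O)OC[C:3]([CH2:5][O:1][N:8](C)C)=[CH2:9]`, the bond to be made is C5-O1 and the bond to be broken is C9-N8. The drawing shows what surrounds them. N8 carries a formal positive charge, two methyl groups and the negatively charged O1, while C9 is the methylene carbon joining N8 to C3. C3 is double-bonded to the terminal methylene carbon C5 and also bears the arm that ends in the ester group. On the product side, O1 stands between C5 and N8, and the formal charges are gone. C5-C3 drops to a single bond, and C3-C9 rises to a double bond. As drawn, from left to right, this step is a [2,3]-Meisenheimer rearrangement of an allylic amine oxide.

The saddle point and the minima on both sides were optimised at B3LYP-D3(BJ)/def2-SVP in gas phase, and every other level discussed here is a single point on those geometries. This discussion is confined to this one saddle point and these levels, and it ranks none of them. How high is the barrier at each level? What is the reaction energy at each? And how far does each single-point barrier stand from the barrier at the geometry's own level?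

Unless the sentence names something else, read every energy as electronic energy at B3LYP-D3(BJ)/def2-SVP in the gas phase and every barrier as measured from the reactant at its lowest located minimum. In the calculation, the optimised saddle point corresponds to a barrier that comes to 13.8 kcal/mol in electronic energy above the reactant at its lowest located minimum at B3LYP-D3(BJ)/def2-SVP in the gas phase. The first single point on these structures returns a barrier that comes to 26.8 kcal/mol in electronic energy above the reactant at its lowest located minimum at M06-2X/def2-TZVP//B3LYP-D3(BJ)/def2-SVP in the gas phase. A second single point yields a barrier that comes to 20.2 kcal/mol in electronic energy above the reactant at its lowest located minimum at ωB97X-D/def2-SVP//B3LYP-D3(BJ)/def2-SVP in the gas phase. The third brings a barrier that comes to 23.2 kcal/mol in electronic energy above the reactant at its lowest located minimum at ωB97X-D/6-311+G(d,p)//B3LYP-D3(BJ)/def2-SVP in the gas phase.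

Now the reaction energies, for the passage from the charged reactant to the neutral product. The geometry's own level gives a reaction energy of -14.2 kcal/mol in electronic energy between the reactant and the product, each at its lowest located minimum at B3LYP-D3(BJ)/def2-SVP in the gas phase. The first single point returns a reaction energy of -10.2 kcal/mol in electronic energy between the reactant and the product, each at its lowest located minimum at M06-2X/def2-TZVP//B3LYP-D3(BJ)/def2-SVP in the gas phase. From the second comes a reaction energy of -14.6 kcal/mol in electronic energy between the reactant and the product, each at its lowest located minimum at ωB97X-D/def2-SVP//B3LYP-D3(BJ)/def2-SVP in the gas phase. The third completes the set with a reaction energy of -9.9 kcal/mol in electronic energy between the reactant and the product, each at its lowest located minimum at ωB97X-D/6-311+G(d,p)//B3LYP-D3(BJ)/def2-SVP in the gas phase.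

There remains the distance of each single-point barrier from the barrier at the geometry's own level, taken in the same order. For the first single point, with B3LYP-D3(BJ)/def2-SVP as the reference, M06-2X/def2-TZVP//B3LYP-D3(BJ)/def2-SVP gives a barrier, counted from the reactant at its lowest located minimum, that is 13.0 kcal/mol higher, in electronic energy in the gas phase. For the second, with B3LYP-D3(BJ)/def2-SVP as the reference, ωB97X-D/def2-SVP//B3LYP-D3(BJ)/def2-SVP gives a barrier, counted from the reactant at its lowest located minimum, that is 6.4 kcal/mol higher, in electronic energy in the gas phase. For the third, with B3LYP-D3(BJ)/def2-SVP as the reference, ωB97X-D/6-311+G(d,p)//B3LYP-D3(BJ)/def2-SVP gives a barrier, counted from the reactant at its lowest located minimum, that is 9.4 kcal/mol higher, in electronic energy in the gas phase.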